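In `C[C:4](=O)[N:3](O)[C:9](N)=[O:2]` the nitrogen N3 carries three groups: a hydroxyl group, the acetyl carbon C4 and the carbamoyl carbon C9. C4 bears a methyl group and its own carbonyl oxygen. C9 bears an amino group and the carbonyl oxygen O2. In the product `C[C:4](=O)[O:2]/[C:9](N)=[N:3]\O` the acetyl group sits on O2, and N3 keeps only its hydroxyl group and C9. Reading one drawing against the other gives the list of changes. The bond N3-C4 breaks. The bond C4-O2 forms. The bond N3-C9 rises to a double bond. The bond C9-O2 drops to a single bond. The acetyl carbon thus moves from one end of the three-atom unit N3, C9, O2 to the other, and at the saddle point the reacting atoms C4, N3, C9 and O2 form a ring of four atoms.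

The drawings give the connectivity and nothing on energy. How high is the climb to this four-membered saddle point, and where does the product lie against the reactant? How much does each answer depend on the level chosen? A convention comes in at this point: what follows is electronic energy at B3LYP-D3(BJ)/def2-SVP in the gas phase wherever nothing else is named, with each barrier counted from the minimum at the reactant end of the path. For the migration the calculation gives a barrier of 63.9 kcal/mol in electronic energy above the minimum at the reactant end of the path at B3LYP-D3(BJ)/def2-SVP in the gas phase. For the change from reactant to product it gives a reaction energy of 29.4 kcal/mol in electronic energy between the minima at the two ends of the path at B3LYP-D3(BJ)/def2-SVP in the gas phase.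

The other levels are single points on the same set of optimised structures. The same functional is taken next with its dispersion term removed, where the calculation gives a barrier of 64.1 kcal/mol in electronic energy above the minimum at the reactant end of the path at B3LYP/def2-SVP//B3LYP-D3(BJ)/def2-SVP in the gas phase and a reaction energy of 29.7 kcal/mol in electronic energy between the minima at the two ends of the path at B3LYP/def2-SVP//B3LYP-D3(BJ)/def2-SVP in the gas phase. As for the correction itself, at B3LYP-D3(BJ)/def2-SVP, in electronic energy, the D3(BJ) dispersion term moves the barrier, counted from the minimum at the reactant end of the path, by 0.2 kcal/mol, which counts as about the same.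

A second functional with another basis set comes next, and here the calculation gives a barrier of 64.1 kcal/mol in electronic energy above the minimum at the reactant end of the path at M06-2X/def2-TZVP//B3LYP-D3(BJ)/def2-SVP in the gas phase. According to the calculation, going from B3LYP-D3(BJ)/def2-SVP to M06-2X/def2-TZVP//B3LYP-D3(BJ)/def2-SVP, in electronic energy in the gas phase, moves the barrier, counted from the minimum at the reactant end of the path, by 0.2 kcal/mol, which counts as about the same. The product end comes out with a reaction energy of 26.3 kcal/mol in electronic energy between the minima at the two ends of the path at M06-2X/def2-TZVP//B3LYP-D3(BJ)/def2-SVP in the gas phase.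

The third functional is then applied, and the calculation gives a barrier of 61.6 kcal/mol in electronic energy above the minimum at the reactant end of the path at ωB97M-V/def2-TZVP//B3LYP-D3(BJ)/def2-SVP in the gas phase, beside a reaction energy of 26.8 kcal/mol in electronic energy between the minima at the two ends of the path at ωB97M-V/def2-TZVP//B3LYP-D3(BJ)/def2-SVP in the gas phase. In the calculation, going from B3LYP-D3(BJ)/def2-SVP to ωB97M-V/def2-TZVP//B3LYP-D3(BJ)/def2-SVP, in electronic energy in the gas phase, lowers the barrier, counted from the minimum at the reactant end of the path, by 2.3 kcal/mol.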